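A: The bonds to make and break in `C[C@@H:5](c1c(F)c(F)c(F)c(F)c1F)[c:4]1[n:7][o:8][c:6](=O)[o:9]1>>C[C@@H:5](c1c(F)c(F)c(F)c(F)c1F)[N:7]=[C:4]=[O:9].O=[C:6]=[O:8]` are these: C5-N7 forms, and C5-C4, N7-O8 and C6-O9 break.

B: Where do those atoms sit in the reactant?

A: The reactant `C[C@H:5]([c:4]1[n:7][o:8][c:6](=O)[o:9]1)c1c(F)c(F)c(F)c(F)c1F` is a five-membered ring of C4, N7, O8, C6 and O9, closed by the bond from O9 back to C4. C6 carries a carbonyl oxygen outside the ring. C4 carries C5, and C5 bears a hydrogen, a methyl group and a pentafluorophenyl group.

B: So C5 moves from C4 to N7, the ring atom next door?

A: Yes, N7 is bonded to C4 as drawn, so C5 shifts across one ring bond and N7 stays on C4.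

B: And the ring itself?

A: It opens at two places, N7-O8 and C6-O9, so it comes apart into two fragments. One contains N7, C4 and O9 on C5, and that is the isocyanate `C[C@H:5]([N:7]=[C:4]=[O:9])c1c(F)c(F)c(F)c(F)c1F`. There C4-O9 rises to a double bond. The other contains C6, O8 and the carbonyl oxygen, and that is carbon dioxide, `O=[C:6]=[O:8]`, in which O8-C6 rises to a double bond.

B: Does anything else take part?

A: Nothing else is drawn: one reactant, two products, one step.

B: What becomes of the stereocentre at C5?

A: As drawn it keeps its configuration, with N7 in the place that C4 had.

B: Then the saddle point connects the ring to both fragments. How high does it stand?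

A: Energies are electronic, at B3LYP-D3(BJ)/def2-SVP; the barrier is counted from the minimum at the reactant end of the path; each number in a solvent rests on single points at the gas-phase geometries and is set against the gas phase; 0.5 kcal/mol or less counts as about the same.

A: The calculation gives the step a barrier of 36.6 kcal/mol in the gas phase.

B: In the conductor-like model acetonitrile raises the barrier by 1.2 kcal/mol and toluene raises it by 0.7 kcal/mol.

B: In SMD acetonitrile raises the barrier by 1.2 kcal/mol and toluene raises it by 0.6 kcal/mol.

A: The conductor-like model and SMD lie within 0.5 kcal/mol of each other in the barrier, for each solvent.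

B: Charges are IAO charges.

B: The labelled atoms are the five ring atoms C4, N7, O8, C6 and O9 as drawn, along with C5 outside the ring: at them C5-N7 forms, C5-C4, N7-O8 and C6-O9 break, and C4-O9 and O8-C6 each rise to a double bond.

A: At the transition state the labelled atoms bear 0.36 e more charge, signs aside, than at the reactant end of the path.

A: Of every 100 steps computed alike whose labelled atoms bear over 0.10 e more charge, signs aside, at the transition state, acetonitrile in the conductor-like model lowers the barrier in 62, leaves it about the same in 21 and raises it in 17: this step is one of the 17 with the higher barrier; in SMD acetonitrile raises this step's barrier.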